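`O=[C:10]1[O:2][C@H:6]2[CH:5]=[CH:9][C@:8]1(C(F)(F)F)[CH:3]=[C:11]2CO`

The question is what the breaking of C8-C10 and C6-O2 makes of the molecules in `O=[C:10]1[O:2][C@H:6]2[CH:5]=[CH:9][C@:8]1(C(F)(F)F)[CH:3]=[C:11]2CO>>O=[C:10]=[O:2].OC[c:11]1[cH:6][cH:5][cH:9][c:8](C(F)(F)F)[cH:3]1`, and what sits at the atoms concerned.

As drawn, from left to right, this step is a retro-Diels-Alder loss of carbon dioxide from the bicyclic adduct of a 2-pyrone and an alkyne.

C8-C10 and C6-O2 are the two bonds that break, and every bond on the product side joins atoms that are already bonded in the reactant. The reactant has C6 and C8 as its bridgeheads. Three bridges of two atoms each link them: C5 and C9 joined by a double bond, C11 and C3 joined by a double bond, and the O2 and C10 of a lactone. C10 is a carbonyl carbon bonded to O2 and C8, and O2 is the ring oxygen bonded to C10 and C6. C8 bears the trifluoromethyl group, C6 bears one hydrogen, and C11 bears the hydroxymethyl group, while C3, C5 and C9 bear one hydrogen each.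

The product side holds two molecules. One is carbon dioxide, made up of C10, O2 and the carbonyl oxygen, and in it O2-C10 rises to a double bond. The other is meta-(trifluoromethyl)benzyl alcohol, whose benzene ring consists of the six carbons C3, C5, C6, C8, C9 and C11. C3 is the ring atom between the two substituted carbons C8 and C11. C8-C9, C8-C3, C5-C6 and C6-C11, drawn single in the reactant, gain double-bond character in that ring. C9-C5 and C3-C11, drawn double in the reactant, are ring bonds of the same benzene ring in the product.

By reaction energy is meant the difference between the separate, relaxed molecules of the two sides; electronic energies in the gas phase are used throughout; both levels are run on one set of geometries, from B3LYP-D3(BJ)/def2-SVP.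

At B3LYP/def2-SVP this step's reaction energy is -54.7 kcal/mol; at B3LYP-D3(BJ)/def2-SVP it is -48.3 kcal/mol: a shift of +6.4 kcal/mol.

For this class (367 counted steps), the same change of level shifts the reaction energy by +5.7 kcal/mol in the median, by +5.4 kcal/mol to +6.4 kcal/mol in eight of ten; among those counted, this step lies at the upper end of that span.

As to a further step of the class, the estimate of the reaction energy at B3LYP-D3(BJ)/def2-SVP is the value at B3LYP/def2-SVP plus 5.7 kcal/mol, allowing 0.7 kcal/mol (how far the span above reaches from its median); such a margin covers the move from one level to the other and says nothing of the error left at the second.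

Worked on this step, -54.7 kcal/mol plus 5.7 kcal/mol makes -49.0 kcal/mol; the value computed at B3LYP-D3(BJ)/def2-SVP is -48.3 kcal/mol; 0.7 kcal/mol apart, inside the margin.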